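`C/[N+:9]([O-:5])=[CH:3]/C1CC1.CO[CH:7]=[CH2:6]`

The question: how high is the barrier of this step at each level of theory, when all levels are applied to one set of optimised structures?

The ring of atoms in which the bonds change has five members at the saddle point, namely O5, N9, C3, C6 and C7, in the reaction `C/[N+:9]([O-:5])=[CH:3]/C1CC1.CO[CH:7]=[CH2:6]>>CO[C@@H:7]1[O:5][N:9](C)[C@@H:3](C2CC2)[CH2:6]1`. The step drawn here, read from left to right, is a 1,3-dipolar cycloaddition of a nitrone to an alkene. On the left, N9 carries a positive formal charge, a methyl group and O5, which bears the negative charge. N9 is also double-bonded to C3, and C3 holds the cyclopropyl ring. In the partner, C7 holds the methoxy group and is double-bonded to the methylene end, C6. Two bonds form, C3-C6 and O5-C7. C3-N9 drops to a single bond, and C6-C7 drops to a single bond too. The transition state is endo, with methoxy as the reference group.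

The saddle point and the minima on both sides were optimised at B3LYP-D3(BJ)/def2-SVP, and every other level here is a single point on those geometries. What barrier does the geometry's own level give? What do the other levels give on the same structures, and how far does each stand from the geometry's own value?

The convention for the energies comes here: the setting, unless another is named: electronic energy, B3LYP-D3(BJ)/def2-SVP, the gas phase, with a barrier measured from the separated molecules. For the geometry's own level, the calculation gives an 8.0 kcal/mol barrier at B3LYP-D3(BJ)/def2-SVP in the gas phase, in electronic energy, above the separated molecules. With the same basis set and another functional, the same geometries yield a 7.2 kcal/mol barrier at PBE0-D3(BJ)/def2-SVP//B3LYP-D3(BJ)/def2-SVP in the gas phase, in electronic energy, above the separated molecules. A new functional and a new basis set at once bring a 13.7 kcal/mol barrier at ωB97M-V/def2-TZVP//B3LYP-D3(BJ)/def2-SVP in the gas phase, in electronic energy, above the separated molecules. On the same geometries, another functional with a third basis set has a 14.0 kcal/mol barrier at ωB97X-D/6-311+G(d,p)//B3LYP-D3(BJ)/def2-SVP in the gas phase, in electronic energy, above the separated molecules.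

What separates the two sides of the step? The geometry's own level assigns a -33.8 kcal/mol reaction energy at B3LYP-D3(BJ)/def2-SVP in the gas phase, in electronic energy, between the separate, relaxed molecules of the two sides. Next in the same order comes a -40.8 kcal/mol reaction energy at PBE0-D3(BJ)/def2-SVP//B3LYP-D3(BJ)/def2-SVP in the gas phase, in electronic energy, between the separate, relaxed molecules of the two sides. The third level yields a -37.3 kcal/mol reaction energy at ωB97M-V/def2-TZVP//B3LYP-D3(BJ)/def2-SVP in the gas phase, in electronic energy, between the separate, relaxed molecules of the two sides. The fourth has a -34.6 kcal/mol reaction energy at ωB97X-D/6-311+G(d,p)//B3LYP-D3(BJ)/def2-SVP in the gas phase, in electronic energy, between the separate, relaxed molecules of the two sides.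

How far does each single-point barrier stand from the value at the geometry's own level? Taking the levels in the same order, from B3LYP-D3(BJ)/def2-SVP to PBE0-D3(BJ)/def2-SVP//B3LYP-D3(BJ)/def2-SVP the barrier, counted from the separated molecules, moves by 0.8 kcal/mol: the two values count as about the same; both barriers are in electronic energy in the gas phase. For the next single point, from B3LYP-D3(BJ)/def2-SVP to ωB97M-V/def2-TZVP//B3LYP-D3(BJ)/def2-SVP the barrier, counted from the separated molecules, rises by 5.7 kcal/mol; both barriers are in electronic energy in the gas phase. For the remaining one, from B3LYP-D3(BJ)/def2-SVP to ωB97X-D/6-311+G(d,p)//B3LYP-D3(BJ)/def2-SVP the barrier, counted from the separated molecules, rises by 6.0 kcal/mol; both barriers are in electronic energy in the gas phase.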